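`FC(F)(F)[CH2:6][CH2:8][O:2][CH:7]=[O:4]>>[OH:4][CH:7]=[O:2].FC(F)(F)[CH:6]=[CH2:8]`

`C[CH2:6][CH2:8][O:2][CH:7]=[O:4]>>C[CH:6]=[CH2:8].[O:2]=[CH:7][OH:4]`

As drawn, from left to right, either reaction is an ester pyrolysis (syn elimination of an acid from a carboxylic or carbonic ester).

One change separates the two structures: the methyl group at the end of the chain in the propyl member is a trifluoromethyl group in the 3,3,3-trifluoropropyl member. Each reactant is a formate ester, with the chain on O2 and the formyl carbon C7 carrying O2 and the carbonyl oxygen O4. C8 is the methylene carbon bonded to O2, and C6 is its neighbour in the chain, carrying H6. In both members, the H6-O4 bond forms, the H6-C6 bond breaks and the C8-O2 bond breaks. In the same step, C6-C8 rises to a double bond, O2-C7 rises to a double bond and C7-O4 drops to a single bond. H6, C6, C8, O2, C7 and O4 make up the six-atom ring of the transition state. The changed group sits directly on C6, an atom that loses a bond. The 3,3,3-trifluoropropyl member gives trifluoropropene, the propyl member gives propene, and both give formic acid.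

The barriers are told in electronic energy, all of them at B3LYP-D3(BJ)/def2-SVP; no lower barrier is named where the two lie within 1.0 kcal/mol; the two barriers have one kind of zero: the reactant at its lowest located minimum; no structure is optimised anew in the solvent model: the geometries are the gas-phase ones.

The barriers in the gas phase are 47.7 kcal/mol for the 3,3,3-trifluoropropyl member and 49.8 kcal/mol for the propyl member; between the two lies a gap of 2.1 kcal/mol, the 3,3,3-trifluoropropyl member being the lower.

The 3,3,3-trifluoropropyl member comes to a barrier of 47.9 kcal/mol in a conductor-like polarizable continuum model of acetonitrile, the propyl member to one of 49.2 kcal/mol; the 3,3,3-trifluoropropyl member's is the lower by 1.3 kcal/mol.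

With the change of medium the 3,3,3-trifluoropropyl member's barrier moves by +0.2 kcal/mol and the propyl member's by -0.6 kcal/mol; the propyl member's barrier less the 3,3,3-trifluoropropyl member's makes a gap of +2.1 kcal/mol before the change and of +1.3 kcal/mol after, a move of 0.8 kcal/mol.

For the 157 pairs counted in this class, which 169 reactions make up, the sizes of the moves have these medians: 0.6 kcal/mol for a barrier, 0.6 kcal/mol for a gap; for eight of ten gaps the move is 1.4 kcal/mol or less; the order that is called in the gas phase, in 105 pairs, stands in the conductor-like model of acetonitrile in 99, is turned round in none and is too close to call in 6; this pair is among those counted.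

Turning to a further pair of the class, the gap in the conductor-like model of acetonitrile is usually found within 1.4 kcal/mol of the gap in the gas phase; against a gap's 0.6 kcal/mol, a barrier's own median move is 0.6 kcal/mol: no more; these numbers leave aside how near the continuum model comes to the truth.

The gap of this pair moves by 0.8 kcal/mol, which lies within the 1.4 kcal/mol of eight in ten; and the order stands: the lower barrier is the 3,3,3-trifluoropropyl member's in the gas phase and in the conductor-like model of acetonitrile.

How often such an estimate holds was counted on some computed cases of the class; for further cases it may hold less often.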